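`COC(=O)C[N:6]=[N+:9]=[N-:2].C[C:3](C=O)=[CH2:7]>>COC(=O)C[N:6]1[N:9]=[N:2][C@@:3](C)(C=O)[CH2:7]1`

`COC(=O)C[N:6]=[N+:9]=[N-:2].C[C:3](C)=[CH2:7]>>COC(=O)C[N:6]1[N:9]=[N:2][C:3](C)(C)[CH2:7]1`

Each of the two reactions drawn here, read from left to right, is a 1,3-dipolar cycloaddition of an azide to an alkene.

What stays the same in both reactions is the azide: a methyl ester of azidoacetic acid, with the nitrogen chain N6, N9, N2 attached through N6 to the methylene carbon next to the ester group. Its partner in each reaction is a terminal alkene whose double bond runs from the unsubstituted methylene end, C7, to the disubstituted carbon C3, and one methyl group on C3 is common to both. In the same step of each member, two bonds form, N6-C7 and N2-C3, and they join the ends of the azide chain to the ends of the alkene. No bond breaks outright in the drawing: N6-N9 drops to a single bond and C7-C3 drops to a single bond. The one group that is changed is the second substituent on C3: the formyl group in the formyl member and a methyl group in the methyl member. It sits directly on C3, an atom that takes on a new bond. Each product is a triazoline, a ring of five atoms, N6, N9, N2, C3 and C7, with a double bond between N2 and N9 and the ester-bearing chain on N6. C3 of the formyl member's product is a stereocentre drawn in one configuration; C3 of the methyl member's product carries two methyl groups.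

The numbers compared are electronic energies in the gas phase; a barrier means, for both members, the height above the separated molecules; no lower barrier is named where the two lie within 1.0 kcal/mol; the geometries come from B3LYP-D3(BJ)/def2-SVP for both levels.

The formyl member's barrier stands at 18.2 kcal/mol and the methyl member's at 22.1 kcal/mol at B3LYP/def2-SVP; the formyl member's is the lower by 3.9 kcal/mol.

The formyl member comes to a barrier of 9.6 kcal/mol at B3LYP-D3(BJ)/def2-SVP, the methyl member to one of 14.2 kcal/mol: the two lie 4.6 kcal/mol apart, and the formyl member has the lower barrier.

With the change of level the formyl member's barrier moves by -8.6 kcal/mol and the methyl member's by -7.9 kcal/mol: the gap (the methyl member's barrier less the formyl member's) goes from +3.9 kcal/mol to +4.6 kcal/mol and so moves by 0.7 kcal/mol.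

Across 648 counted pairs of 640 reactions in this class, 7.5 kcal/mol is the median size of a barrier's move and 0.6 kcal/mol that of a gap's; eight of ten gaps move by 1.2 kcal/mol or less; the order that is called at B3LYP/def2-SVP, in 355 pairs, stands at B3LYP-D3(BJ)/def2-SVP in 294, is turned round in 1 and is too close to call in 60; this pair is one of those counted.

As for a further pair of this class, the estimate of the gap at B3LYP-D3(BJ)/def2-SVP is the gap at B3LYP/def2-SVP, to within 1.2 kcal/mol in eight cases of ten; against a gap's 0.6 kcal/mol, a barrier's own median move is 7.5 kcal/mol: twice as much or more; how true either level is lies outside these numbers.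

This pair's gap moves by 0.7 kcal/mol, within the allowance of 1.2 kcal/mol; the pair's order holds: the formyl member has the lower barrier at B3LYP/def2-SVP and at B3LYP-D3(BJ)/def2-SVP.

How often such an estimate holds was counted on some computed cases of the class; for further cases it may hold less often.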